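Look at the step as drawn: `c12c(ocn1)ccc(NCc1n([c:2](cn1)[Cl:7])C)c2.c1[c:8](ccc(F)c1)[O-:6]>>n1([c:2](cnc1CNc1cc2c(cc1)ocn2)[O:6][c:8]1ccc(cc1)F)C.[Cl-:7]`. The substrate holds a five-membered ring with two nitrogens. In that ring, C2 bears Cl7 and sits next to the nitrogen that carries a methyl group. The other neighbour of C2 is a ring carbon with one hydrogen. What about the partner? In the 4-fluorophenoxide, O6 carries the negative charge and sits on C8, with the fluorine para to C8. Which bonds change? C2-O6 forms and C2-Cl7 breaks, and chloride stands on the product side. In kind, the step is an attack by an anion on an aromatic carbon that carries a halogen.

Three things are open. How high does the barrier lie? Does it stay one number when you change the kind of energy? And when you change the zero of the count?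

Take the convention first: gas-phase electronic energy is meant, measured from the isolated molecules, unless noted. The origin of the energies and coordinates is a neural network potential named OrbMol v2. How high, then? The calculation returns an 8.4 kcal/mol barrier in electronic energy above the isolated molecules. The path began from one initial conformer.

Next, the kind of energy. You leave bare electronic energy for free energy, with low modes treated after Grimme. The treatment of low modes after Grimme places the entropy of each vibration between that of a harmonic oscillator and that of a free rotor, the softer the vibration the nearer to the rotor, while zero-point energy and enthalpy stay harmonic. In free energy (1 atm, 298 K, Grimme's treatment of low modes), the barrier counted from the isolated molecules stands 13.7 kcal/mol higher than in electronic energy. The same saddle point now carries a 22.1 kcal/mol barrier in free energy above the separated molecules.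

And the zero? You have two partners, and they offer two: the separate molecules, and the minimum in which the two lie together. The electronic barrier is 29.0 kcal/mol higher from the complex of the two partners than from the isolated molecules. That saddle point then carries a 37.4 kcal/mol barrier in electronic energy above the two partners' complex. In free energy, the figure is a 37.7 kcal/mol barrier in free energy above the two partners' complex.

Where does the step go? This step has a reaction energy of -8.6 kcal/mol in electronic energy between the two end minima, where the products stay together as one complex (a count from the complex of the reactants, not from the separate molecules). The potential was built to copy ωB97M-V/def2-TZVPD. To match DFT on steps of this kind, the energy of the saddle point was lowered by three tenths of a kcal/mol.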